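Question: follow the step `CC[C:9](C)=[N+:8]=[N-:6].C[C:4]#[C:2]c1ccco1>>CC[C@@:9]1(C)[N:8]=[N:6][C:2](c2ccco2)=[C:4]1C` from its reactant end to its product end, and state how high its barrier is and where its transition state lies.

Answer: Two bonds have to be made, C9-C4 and N6-C2, and no bond has to be broken outright. In the drawing, C9-N8 drops to a single bond. C4-C2 is a triple bond on the left of the arrow and a double bond on the right.

Now the partners. The diazo compound `CC[C:9](C)=[N+:8]=[N-:6]` has a methyl and an ethyl group on C9. C9 is double-bonded to N8, and N8 is double-bonded to the terminal atom N6. N8 bears the formal plus charge and N6 the formal minus charge. The alkyne `C[C:4]#[C:2]c1ccco1` has a methyl group on C4 and a furan ring on C2.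

The two partners give one molecule, `CC[C@@:9]1(C)[N:8]=[N:6][C:2](c2ccco2)=[C:4]1C`. In it C9 is bonded to C4 and N6 is bonded to C2, so a ring closes. That ring has five atoms: C9, N8, N6, C2 and C4. N8 and N6 are joined by a double bond in it, and so are C2 and C4. C9 now has four neighbours: its methyl group, its ethyl group, N8 and C4. C2 and C4 each have three neighbours, and N6 has two. The drawn product carries no formal charges.

The step drawn here, read from left to right, is a 1,3-dipolar cycloaddition of a diazo compound to an alkyne.

As for the conventions, unless something else is named, barriers are counted from the complex of the two partners and given in electronic energy, in the gas phase, at B3LYP-D3(BJ)/def2-SVP. For the bonds, by bond order is meant the Wiberg bond order in the IAO basis.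

Take the two forming bonds, C9-C4 and N6-C2, on the climb. 24% into the stretch of the path in which the bonds change, the electronic energy at B3LYP-D3(BJ)/def2-SVP in the gas phase stands at 16.1 kcal/mol above the complex of the two partners; C9-C4 is 2.39 Å long (bond order 0.20), N6-C2 is 2.43 Å long (0.16).

How high is the barrier? The calculation gives a barrier that comes to 16.7 kcal/mol in electronic energy above the complex of the two partners at B3LYP-D3(BJ)/def2-SVP in the gas phase. Beside it stands a barrier that comes to 17.3 kcal/mol in electronic energy above the complex of the two partners at ωB97M-V/def2-TZVP//B3LYP-D3(BJ)/def2-SVP in the gas phase.

Where does the transition state lie? 31% of the stretch of the path in which the bonds change lies before the transition state. Early or late is judged here by the bond orders: on average the two forming bonds have come 24% of their way at the transition state (early under 40%, late over 60%), which makes it early; the place on the way, in per cent of the stretch, is a second measure. Along the path the bonds change in one stage.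

Back to C9-C4 and N6-C2, now on the product side of the transition state. 97% into the stretch of the path in which the bonds change, the electronic energy at B3LYP-D3(BJ)/def2-SVP in the gas phase stands at 33.3 kcal/mol below the complex of the two partners; C9-C4 is 1.57 Å long (bond order 0.96), N6-C2 is 1.59 Å long (0.95).

At 97% of that stretch the path is not yet at its end: the energy there lies 15.4 kcal/mol above the minimum at the product end of the path. The step has a reaction energy of -48.7 kcal/mol in electronic energy between the minima at the two ends of the path at B3LYP-D3(BJ)/def2-SVP in the gas phase.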